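`Clc1ccccc1/[CH:7]=[CH:8]/[CH2:6][O:4][C:2]#[N:1]`

Bonds to keep straight: N1-C7 forms and O4-C6 breaks. In the drawn structures C2-O4 rises to a double bond, C6-C8 rises to a double bond, N1-C2 drops to a double bond, and C8-C7 drops to a single bond. The starting material is `Clc1ccccc1/[CH:7]=[CH:8]/[CH2:6][O:4][C:2]#[N:1]`: a cyanate group hangs through O4 on the methylene carbon C6, and C6 is joined to the alkene C8, C7, with the chlorophenyl ring on C7. The product is `Clc1ccccc1[C@H:7]([N:1]=[C:2]=[O:4])[CH:8]=[CH2:6]`: C7 now bears the isocyanate nitrogen N1, and the alkene has moved to C8, C6. At the saddle point the reacting atoms N1, C2, O4, C6, C8 and C7 form a ring of six atoms. Everything happens in this one step.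

Note to self on how the energies were obtained: the saddle point and the minima on both sides were optimised at B3LYP-D3(BJ)/def2-SVP, and every other level is a single point on those structures. Convention for what comes next: barriers are counted from the reactant at its lowest located minimum; unless something else is named they are given in electronic energy, in the gas phase, at B3LYP-D3(BJ)/def2-SVP.

How high is the barrier at the optimisation's own level, and what does each of the other levels make of it? As computed, keeping the structures of the saddle point and of the minima on both sides as B3LYP-D3(BJ)/def2-SVP gave them, the barrier in electronic energy above the reactant at its lowest located minimum in the gas phase is 13.2 kcal/mol at B3LYP-D3(BJ)/def2-SVP, 20.9 kcal/mol at M06-2X/6-311+G(d,p), 23.0 kcal/mol at M06-2X/6-31G(d), 21.1 kcal/mol at M06-2X/def2-TZVP, 17.0 kcal/mol at PBE0-D3(BJ)/def2-SVP and 18.3 kcal/mol at ωB97X-D/def2-TZVP.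

What about the energy of the whole step? At the optimisation's own level the calculation finds a reaction energy in electronic energy between the separate, relaxed molecules of the two sides at B3LYP-D3(BJ)/def2-SVP in the gas phase that comes to -26.7 kcal/mol. The triple-zeta single point with the Minnesota recipe has a reaction energy in electronic energy between the separate, relaxed molecules of the two sides at M06-2X/def2-TZVP//B3LYP-D3(BJ)/def2-SVP in the gas phase that comes to -22.3 kcal/mol.

Now the shifts of the barrier, level by level, in the order used above. Starting the list, set against B3LYP-D3(BJ)/def2-SVP, M06-2X/6-311+G(d,p)//B3LYP-D3(BJ)/def2-SVP raises the barrier, counted from the reactant at its lowest located minimum, by 7.7 kcal/mol, both in electronic energy in the gas phase. Next, set against B3LYP-D3(BJ)/def2-SVP, M06-2X/6-31G(d)//B3LYP-D3(BJ)/def2-SVP raises the barrier, counted from the reactant at its lowest located minimum, by 9.8 kcal/mol, both in electronic energy in the gas phase. Then, set against B3LYP-D3(BJ)/def2-SVP, M06-2X/def2-TZVP//B3LYP-D3(BJ)/def2-SVP raises the barrier, counted from the reactant at its lowest located minimum, by 7.9 kcal/mol, both in electronic energy in the gas phase. Moving on, set against B3LYP-D3(BJ)/def2-SVP, PBE0-D3(BJ)/def2-SVP//B3LYP-D3(BJ)/def2-SVP raises the barrier, counted from the reactant at its lowest located minimum, by 3.9 kcal/mol, both in electronic energy in the gas phase. To close the list, set against B3LYP-D3(BJ)/def2-SVP, ωB97X-D/def2-TZVP//B3LYP-D3(BJ)/def2-SVP raises the barrier, counted from the reactant at its lowest located minimum, by 5.1 kcal/mol, both in electronic energy in the gas phase.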